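`C[C:8](C)=[N+:6]=[N-:4].CCC[C:5](C)=[CH2:3]`

What does a single group on C5 do to the barrier of a five-atom ring closure, and to the transition state at its top?

The case is a pair. The propyl member is drawn as `C[C:8](C)=[N+:6]=[N-:4].CCC[C:5](C)=[CH2:3]>>CCC[C@@:5]1(C)[C:8](C)(C)[N:6]=[N:4][CH2:3]1`, and the propanoyl member as `C[C:8](C)=[N+:6]=[N-:4].CCC(=O)[C:5](C)=[CH2:3]>>CCC(=O)[C@:5]1(C)[C:8](C)(C)[N:6]=[N:4][CH2:3]1`. Both start from the same partner, `C[C:8](C)=[N+:6]=[N-:4]`, whose C8 carries two methyl groups. Two bonds form in the step, C8-C5 and N4-C3, and a ring of five atoms closes. On the way, C5-C3 drops to a single bond, and C8-N6 drops to a single bond as well. The group that varies stands directly on C5, an atom that gains a bond: in one member it is propyl, in the other propanoyl, and the rest of the two structures is identical. Does this exchange alter the barrier? And what does each transition state look like around the reacting atoms?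

Here the level is ωB97M-V/def2-TZVP//B3LYP-D3(BJ)/def2-SVP in the gas phase, energies are told in electronic energy and a barrier is measured from the separated molecules, save where something else is named. In the calculation, going from the propanoyl member to the propyl member raises the barrier in electronic energy above the separated molecules at ωB97M-V/def2-TZVP//B3LYP-D3(BJ)/def2-SVP in the gas phase by 6.9 kcal/mol, from 10.7 kcal/mol to 17.6 kcal/mol. A second pair of values belongs here: the barrier in electronic energy above the separated molecules at B3LYP-D3(BJ)/def2-SVP in the gas phase for the propyl member, 14.2 kcal/mol, is higher than that for the propanoyl member, 7.5 kcal/mol.

Now the two transition states. The bond orders are of Wiberg's kind, in the IAO basis and the charges are IAO charges, at B3LYP-D3(BJ)/def2-SVP. Where on the path do they stand? Computed for this pair, the transition state is early in both members, and the two members are about the same in the mean share of their change in bond order that the two forming bonds have made and the charge on N4, all at the transition state. The group sits on C5, which raises the question of how C8-C5 compares with its partner bond N4-C3. At the transition state of the propyl member, N4-C3 and C8-C5 are about equally far along. How evenly do the bonds change in each member? For this measure, the synchronicity at the transition state of the propyl member, 0.99, is larger than that at the transition state of the propanoyl member, 0.85.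

Where does each member end? The reaction energy in electronic energy between the separate, relaxed molecules of the two sides at ωB97M-V/def2-TZVP//B3LYP-D3(BJ)/def2-SVP in the gas phase for the propanoyl member, -38.8 kcal/mol, and that for the propyl member, -38.9 kcal/mol, are about the same.

The charges remain, atom by atom. C5 bears the group, and there the charge on C5 at the transition state of the propanoyl member, -0.07 e, is more negative than that at the transition state of the propyl member, -0.01 e. At C3, the other carbon of the drawn double bond, the charge on C3 at the transition state of the propanoyl member, -0.27 e, is more positive than that at the transition state of the propyl member, -0.31 e. C8 is the atom that meets C5, and for this carbon the charge on C8 at the transition state of the propanoyl member, 0.06 e, is more positive than that at the transition state of the propyl member, 0.02 e.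

Does the charge on C8 go along with the barrier in this pair?

In this pair the lower barrier in electronic energy above the separated molecules at ωB97M-V/def2-TZVP//B3LYP-D3(BJ)/def2-SVP in the gas phase goes with the more positive charge on C8 at the transition state.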